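`CCOC(=O)N1CC[C:4](=[O+:6][O-:9])[CH2:1]C1`

The reactant is built on a six-membered ring with one nitrogen, and that nitrogen carries an ethoxycarbonyl group. Opposite the nitrogen stands C4, which bears the carbonyl oxide: O6 is double-bonded to C4 and has the formal positive charge, and the outer oxygen O9 has the formal negative charge. Next to C4 lies the ring methylene carbon C1, which carries H1, and one further methylene group separates C1 from the nitrogen. The step is drawn as `CCOC(=O)N1CC[C:4](=[O+:6][O-:9])[CH2:1]C1>>CCOC(=O)N1CC[C:4]([O:6][OH:9])=[CH:1]C1`. As drawn, from left to right, this step is a 1,4-shift of a hydrogen from the syn alkyl group of a carbonyl oxide to its end oxygen. The bond H1-O9 forms and H1-C1 breaks, while C1-C4 rises to a double bond and C4-O6 drops to a single bond. The product thus carries a hydroperoxide group on C4, inside a ring that now holds a carbon-carbon double bond.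

How high is the saddle point between these two structures, and what does that height depend on? Does the kind of energy move it, and by how much? What do other levels of theory give for the same geometries, and what does a continuum solvent do? What follows is electronic energy at ωB97M-V/def2-TZVP on geometries from B3LYP-D3(BJ)/def2-SVP in the gas phase, with each barrier counted from the reactant at its lowest located minimum, wherever nothing else is named. On this footing the step has a barrier of 15.4 kcal/mol at ωB97M-V/def2-TZVP//B3LYP-D3(BJ)/def2-SVP in the gas phase, in electronic energy, above the reactant at its lowest located minimum.

Zero-point energy is the vibrational energy that a molecule keeps even in its lowest quantum state. With this term included, the step shows a barrier of 12.7 kcal/mol at ωB97M-V/def2-TZVP//B3LYP-D3(BJ)/def2-SVP in the gas phase, in electronic energy with zero-point energy, above the reactant at its lowest located minimum. At B3LYP-D3(BJ)/def2-SVP in the gas phase, electronic energy with zero-point energy in place of electronic energy lowers the barrier, counted from the reactant at its lowest located minimum, by 2.7 kcal/mol. Enthalpy comes next, with a barrier of 12.3 kcal/mol at ωB97M-V/def2-TZVP//B3LYP-D3(BJ)/def2-SVP in the gas phase, in enthalpy, above the reactant at its lowest located minimum. For free energy the calculation arrives at a barrier of 13.1 kcal/mol at ωB97M-V/def2-TZVP//B3LYP-D3(BJ)/def2-SVP in the gas phase, in free energy (harmonic, 1 atm), above the reactant at its lowest located minimum. The treatment of the low modes then yields a barrier of 13.0 kcal/mol at ωB97M-V/def2-TZVP//B3LYP-D3(BJ)/def2-SVP in the gas phase, in free energy (low modes after Grimme, 1 atm), above the reactant at its lowest located minimum. The other standard state brings a barrier of 13.1 kcal/mol at ωB97M-V/def2-TZVP//B3LYP-D3(BJ)/def2-SVP in the gas phase, in free energy (harmonic, 1 M), above the reactant at its lowest located minimum, and with the low modes treated as before it brings a barrier of 13.0 kcal/mol at ωB97M-V/def2-TZVP//B3LYP-D3(BJ)/def2-SVP in the gas phase, in free energy (low modes after Grimme, 1 M), above the reactant at its lowest located minimum.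

The geometries can stay while the level of theory changes. One set of structures, the saddle point and the minima on both sides as optimised at B3LYP-D3(BJ)/def2-SVP, gives a barrier in electronic energy above the reactant at its lowest located minimum in the gas phase of 15.8 kcal/mol at B3LYP-D3(BJ)/def2-SVP, 18.5 kcal/mol at B3LYP-D3(BJ)/6-31G(d), 17.9 kcal/mol at ωB97X-D/6-311+G(d,p) and 15.4 kcal/mol at ωB97M-V/def2-TZVP. For the first comparison, with B3LYP-D3(BJ)/def2-SVP as the reference, B3LYP-D3(BJ)/6-31G(d)//B3LYP-D3(BJ)/def2-SVP gives a barrier, counted from the reactant at its lowest located minimum, that is 2.7 kcal/mol higher, in electronic energy in the gas phase. For the second, with B3LYP-D3(BJ)/def2-SVP as the reference, ωB97X-D/6-311+G(d,p)//B3LYP-D3(BJ)/def2-SVP gives a barrier, counted from the reactant at its lowest located minimum, that is 2.1 kcal/mol higher, in electronic energy in the gas phase.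

The continuum solvents enter last. The barrier, counted from the reactant at its lowest located minimum, rises by 1.7 kcal/mol on the way from the gas phase into a conductor-like polarizable continuum model of toluene, at B3LYP-D3(BJ)/def2-SVP, in electronic energy. With the second model of that solvent, the barrier, counted from the reactant at its lowest located minimum, rises by 1.2 kcal/mol on the way from the gas phase into the SMD (solvation model based on density) continuum model of toluene, at B3LYP-D3(BJ)/def2-SVP, in electronic energy. In the other solvent, the barrier, counted from the reactant at its lowest located minimum, rises by 3.3 kcal/mol on the way from the gas phase into a conductor-like polarizable continuum model of acetonitrile, at B3LYP-D3(BJ)/def2-SVP, in electronic energy. Its second model gives this result: the barrier, counted from the reactant at its lowest located minimum, rises by 2.9 kcal/mol on the way from the gas phase into the SMD (solvation model based on density) continuum model of acetonitrile, at B3LYP-D3(BJ)/def2-SVP, in electronic energy.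

Where does the step lead? The path shows a -18.3 kcal/mol reaction energy at B3LYP-D3(BJ)/def2-SVP in the gas phase, in electronic energy, between the minima at the two ends of the path. The step has a -20.9 kcal/mol reaction energy at ωB97M-V/def2-TZVP//B3LYP-D3(BJ)/def2-SVP in the gas phase, in electronic energy, between the minima at the two ends of the path.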